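In `CO[c:6]1[cH:2][cH:7]o[cH:8]1.C1COC([CH:3]=[O:5])O1>>CO[C:6]1=[CH:2][C@H:7]2O[C@@H:8]1[O:5][C@H:3]2C1OCCO1` the methoxy group sits on C6 of the furan ring, next to the reacting carbon C8, while the other reacting carbon, C7, is bonded to C2 and the ring oxygen. The aldehyde carbon C3 carries the five-membered dioxolane ring and is double-bonded to O5. The new bonds are C7-C3 and C8-O5. C3-O5 drops to a single bond, C7-C2 and C6-C8 each drop to a single bond, and C2-C6 rises to a double bond. At the transition state the reacting atoms form a ring of six atoms, in the endo arrangement. As drawn, from left to right, this step is a hetero-Diels-Alder reaction of a diene with a heterodienophile.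

From the structures one would expect the furan to give up its aromatic stabilisation, and that loss should push the barrier up. The forecaster reasoned that the methoxy group should help, but that the carbon-carbon bond would form at the less activated end of the diene. A carbonyl group was expected to be a poorer partner than an activated alkene. The product should lie below the reactants, since two new single bonds would be offset in part by the lost ring stabilisation and the carbonyl pi bond.

Unless something else is named, an energy here is an electronic energy at ωB97M-V/def2-TZVP on geometries from B3LYP-D3(BJ)/def2-SVP in the gas phase and a barrier is counted from the separated molecules. The calculation finds a barrier that comes to 16.2 kcal/mol above the separated molecules, in electronic energy at ωB97M-V/def2-TZVP//B3LYP-D3(BJ)/def2-SVP in the gas phase. On the height of the climb, the blind forecast of 27.0 kcal/mol for the barrier in electronic energy above the separated molecules at ωB97M-V/def2-TZVP//B3LYP-D3(BJ)/def2-SVP in the gas phase turned out 10.8 kcal/mol too high.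

Zero-point energy is the vibrational energy that a molecule keeps even in its lowest vibrational state. Counting it brings the step to a barrier that comes to 18.1 kcal/mol above the separated molecules, in electronic energy with zero-point energy at ωB97M-V/def2-TZVP//B3LYP-D3(BJ)/def2-SVP in the gas phase. Enthalpy comes next, with a barrier that comes to 17.2 kcal/mol above the separated molecules, in enthalpy at ωB97M-V/def2-TZVP//B3LYP-D3(BJ)/def2-SVP in the gas phase. Free energy then gives a barrier that comes to 32.2 kcal/mol above the separated molecules, in free energy (harmonic, 1 atm) at ωB97M-V/def2-TZVP//B3LYP-D3(BJ)/def2-SVP in the gas phase. A different treatment of the low modes leads to a barrier that comes to 32.5 kcal/mol above the separated molecules, in free energy (low modes after Grimme, 1 atm) at ωB97M-V/def2-TZVP//B3LYP-D3(BJ)/def2-SVP in the gas phase. Changing the standard state leads to a barrier that comes to 30.3 kcal/mol above the separated molecules, in free energy (harmonic, 1 M) at ωB97M-V/def2-TZVP//B3LYP-D3(BJ)/def2-SVP in the gas phase. With both changes the step stands at a barrier that comes to 30.6 kcal/mol above the separated molecules, in free energy (low modes after Grimme, 1 M) at ωB97M-V/def2-TZVP//B3LYP-D3(BJ)/def2-SVP in the gas phase.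

The same geometries can also be taken to other levels of theory. With the saddle point and the minima on both sides kept as optimised at B3LYP-D3(BJ)/def2-SVP, the barrier in electronic energy above the separated molecules in the gas phase comes to 12.7 kcal/mol at B3LYP-D3(BJ)/def2-SVP, 20.2 kcal/mol at B3LYP/6-31G(d), 11.7 kcal/mol at B3LYP-D3(BJ)/6-31G(d), 9.3 kcal/mol at PBE0-D3(BJ)/def2-SVP and 16.2 kcal/mol at ωB97M-V/def2-TZVP. Going through them one by one, set against B3LYP-D3(BJ)/def2-SVP, B3LYP/6-31G(d)//B3LYP-D3(BJ)/def2-SVP raises the barrier, counted from the separated molecules, by 7.5 kcal/mol; both barriers are in electronic energy in the gas phase. Next, set against B3LYP-D3(BJ)/def2-SVP, B3LYP-D3(BJ)/6-31G(d)//B3LYP-D3(BJ)/def2-SVP moves the barrier, counted from the separated molecules, by 1.0 kcal/mol: the two values count as about the same; both barriers are in electronic energy in the gas phase. Finally for this series, set against B3LYP-D3(BJ)/def2-SVP, PBE0-D3(BJ)/def2-SVP//B3LYP-D3(BJ)/def2-SVP lowers the barrier, counted from the separated molecules, by 3.4 kcal/mol; both barriers are in electronic energy in the gas phase.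

Continuum solvent models come last among the variations. The barrier, counted from the separated molecules, rises by 1.2 kcal/mol on the way from the gas phase into a conductor-like polarizable continuum model of acetonitrile, at B3LYP-D3(BJ)/def2-SVP, in electronic energy. Alongside it, the barrier, counted from the separated molecules, rises by 1.1 kcal/mol on the way from the gas phase into the SMD (solvation model based on density) continuum model of acetonitrile, at B3LYP-D3(BJ)/def2-SVP, in electronic energy. Then, the barrier, counted from the separated molecules, moves by 0.7 kcal/mol on the way from the gas phase into a conductor-like polarizable continuum model of toluene, at B3LYP-D3(BJ)/def2-SVP, in electronic energy: the two values count as about the same. Last, the barrier, counted from the separated molecules, moves by 0.9 kcal/mol on the way from the gas phase into the SMD (solvation model based on density) continuum model of toluene, at B3LYP-D3(BJ)/def2-SVP, in electronic energy: the two values count as about the same.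

What remains is where the step leads. The path closes with a -4.2 kcal/mol reaction energy between the minima at the two ends of the path, in electronic energy at ωB97M-V/def2-TZVP//B3LYP-D3(BJ)/def2-SVP in the gas phase. The same path also shows a 1.9 kcal/mol reaction energy between the minima at the two ends of the path, in electronic energy at B3LYP-D3(BJ)/def2-SVP in the gas phase. The two sides also give a -8.1 kcal/mol reaction energy between the separate, relaxed molecules of the two sides, in electronic energy at ωB97M-V/def2-TZVP//B3LYP-D3(BJ)/def2-SVP in the gas phase. The blind forecast of -6.0 kcal/mol for the reaction energy in electronic energy between the separate, relaxed molecules of the two sides at ωB97M-V/def2-TZVP//B3LYP-D3(BJ)/def2-SVP in the gas phase turned out 2.1 kcal/mol too high.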